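What the forecaster could see was the pair of drawn structures, `CC` and `C=C=C`, the products `C=C` and `C=CC`, and the list of bonds that change; what it could not see was any energy, any length or any bond order of the optimised path. The labelled equation is `[CH3:3][CH3:7].C=[C:2]=[CH2:8]>>[CH2:3]=[CH2:7].C=[CH:2][CH3:8]`. To fix the names used below, partner A is `[CH3:3][CH3:7]`, which bears C3, H3, H7 and C7, and partner B is `C=[C:2]=[CH2:8]`, which bears C2 and C8. Read from the drawing alone, two hydrogen atoms move from one molecule to the other. C7-H7 breaks and C3-H3 breaks, while H7-C2 forms and H3-C8 forms. C7-C3 rises to a double bond, and C8-C2 drops to a single bond. The reacting atoms C3, C7, H7, C2, C8 and H3 close a ring of six atoms at the transition state.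

From this the forecaster reasoned toward a barrier. It reasoned that the carbon-hydrogen bonds of the saturated molecule are strong and unactivated, and that two of them would have to be stretched at once in the cyclic arrangement. The forecaster thought that the carbons of the other molecule would have to pyramidalise as the hydrogens arrive; this is right for C8 but mistaken for C2, which goes from linear to trigonal planar. The forecaster argued that the central carbon of the cumulated system should be eager to rehybridise, so that the price should be somewhat reduced against that of a plain alkene. The cost was nonetheless expected to remain out of reach at ordinary temperatures.

The look of the transition state was then inferred from the energetics. The forecaster assumed a release of energy of limited size, and it reasoned that a high barrier beside such a release should give a transfer that is roughly symmetric. The saddle point was therefore expected to be central. For the hydrogen H7 the forecaster pictured the bond to C7 as clearly stretched, and it thought that the new bond to C2 would still be somewhat the longer of the two.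

Turning to the calculation, the geometry comes before the energies. On the side of the hydrogen that lands on the middle carbon, the optimised saddle point has H7-C2 at 1.34 Å at the transition state. The forecast of 1.45 Å for H7-C2 came out 0.11 Å too long, which counts as a hit. The bond that releases this same hydrogen stands in the optimised structure as C7-H7 at 1.38 Å, against C7-H7 at 1.10 Å at the reactant end of the path. For this second distance, the blind forecast of 1.40 Å for C7-H7 at the transition state came out 0.02 Å too long, which counts as a hit. The other hydrogen is found with H3-C8 at 1.45 Å and C3-H3 at 1.32 Å.

How far the bonds have come is a matter of bond orders, for which a convention is needed: the charges are IAO charges and the bond orders are of Wiberg's kind, in the IAO basis, at B3LYP-D3(BJ)/def2-SVP. In these terms, H7-C2 stands at 50% of its change in bond order at the transition state, and C7-H7 stands at 52% of its change in bond order. For the second hydrogen, H3-C8 stands at 44% of its change in bond order, and C3-H3 stands at 44% of its change in bond order. Over the set, the four forming and breaking bonds have made 48% of their change in bond order on average. The computed path also yields a synchronicity of 0.95 at the transition state. On the position of the saddle point along the path, the blind forecast that the transition state would be central holds: the saddle point is central.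

The energies remain, and their convention is stated once: unless something else is named, an energy here is an electronic energy at ωB97M-V/def2-TZVP on geometries from B3LYP-D3(BJ)/def2-SVP in the gas phase, and a barrier is counted from the separated molecules. Between the two sides the calculation finds a reaction energy of -6.8 kcal/mol in electronic energy between the separate, relaxed molecules of the two sides at ωB97M-V/def2-TZVP//B3LYP-D3(BJ)/def2-SVP in the gas phase. A decomposition at the saddle point assigns 46.4 kcal/mol of electronic energy to distort partner A into its transition-state shape at B3LYP-D3(BJ)/def2-SVP in the gas phase. The corresponding term for the other molecule is 21.2 kcal/mol of electronic energy to distort partner B into its transition-state shape at B3LYP-D3(BJ)/def2-SVP in the gas phase. Set against these two costs is an electronic interaction energy of -24.3 kcal/mol between the two distorted partners at the transition state at B3LYP-D3(BJ)/def2-SVP in the gas phase. Two further functionals were applied to the same geometries, and one of them returns a barrier in electronic energy above the separated molecules at M06-2X/def2-TZVP//B3LYP-D3(BJ)/def2-SVP in the gas phase that comes to 51.0 kcal/mol. The height of the saddle point itself is a barrier in electronic energy above the separated molecules at ωB97M-V/def2-TZVP//B3LYP-D3(BJ)/def2-SVP in the gas phase that comes to 51.6 kcal/mol. Against this value, the blind forecast of 58.0 kcal/mol for the barrier in electronic energy above the separated molecules at ωB97M-V/def2-TZVP//B3LYP-D3(BJ)/def2-SVP in the gas phase came out 6.4 kcal/mol too high.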